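`O=Cc1c[nH]c(-c2nc([CH:3]=[O:5])c[nH]2)n1.[RuH2:6]<-1<-2(<-[C-]#[O+])<-[NH:4](CC[P]1(C)C)CC[P]2(C)C`

Beside the metal Ru6 sit two hydrides, one of them named H6, and the amine nitrogen N4, which bears the hydrogen H4. The step brings this ruthenium pincer hydride together with a dialdehyde built from two linked imidazole rings: `O=Cc1c[nH]c(-c2nc([CH:3]=[O:5])c[nH]2)n1.[RuH2:6]<-1<-2(<-[C-]#[O+])<-[NH:4](CC[P]1(C)C)CC[P]2(C)C>>O=Cc1c[nH]c(-c2nc([CH2:3][O-:5])c[nH]2)n1.[RuH+:6]<-1<-2(<-[C-]#[O+])<-[P](CC[NH:4]1CC[P]2(C)C)(C)C`. Both energies and geometries stem from a neural network potential named OrbMol v2. Each imidazole ring carries one formyl group and one hydrogen on a ring nitrogen, and the link between the rings runs through the carbon that lies between the nitrogens of each ring. The labelled formyl group holds the carbon C3 and the oxygen O5, while the formyl group on the other ring stays unlabelled and keeps its form from start to end. The change drawn is a hydride transfer from ruthenium to a carbonyl carbon, which gives an ion pair. In the starting complex Ru6 holds carbon monoxide and an amine pincer with two dimethylphosphino arms, and the unnamed hydride stays on the metal throughout. Which atoms move? As drawn, C3-H6 forms while Ru6-H6 breaks. In the end structure the drawing places a negative charge on O5 and a positive charge on Ru6.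

The drawing leaves several matters open. Do the partners stay apart at the outset? The two drawn molecules form a single complex at the start. Does H6 part fully from the metal at the finish? The drawing omits it, but at the end H6 is still held by Ru6 as well. What becomes of H4 and the charged partners? At the end H4 is still on N4 and holds O5, and the two ions lie together as a pair. No bond lengths are given for the start and the end, as too few were checked.

How far has H6 travelled at the transition state? At the top C3-H6 reads 1.66 Å, and at the top Ru6-H6 comes to 1.73 Å. Does H4 take part there? O5···H4 is 1.80 Å at the top, and at the top N4-H4 measures 1.03 Å. What of the carbonyl link C3-O5 and the tie between N4 and the metal? O5-C3 is 1.25 Å at the top, and Ru6-N4 is 2.19 Å at the top. Do H6 and H4 lie in straight lines between their partners? At the top the angle Ru6-H6-C3 comes to 141°, and at the top the angle N4-H4-O5 comes to 159°.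

OrbMol v2 was fitted to ωB97M-V/def2-TZVPD; a small network trained at this level on like steps corrected the electronic energies. What does the energy do along the path? Counting starts at the first minimum, in gas-phase electronic energy. The path begins with a climb of 2.3 kcal/mol to the saddle point. The start is one located arrangement of the partners, in one conformer, which need not be the lowest. The step ends 2.9 kcal/mol below its start, which leaves an activation barrier of 5.2 kcal/mol for the way back. One barrier of the step, forward or back, is near the method's error. Zero-point energy is not part of the electronic energies, and a hydrogen moves in this step. The remaining steps of the cycle were left out.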